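`COC(=O)[C:5]([C:4](C(=O)N(C)C)=[CH2:1])=[N+:6]=[N-:7]`

I begin with the groups. C5 is the diazo carbon and carries the ester group. Its neighbour C4 carries the dimethylamide group. C1 is a bare methylene end, double-bonded to C4. N6 sits on C5, and N7 is the terminal nitrogen. Here is the step as drawn: `COC(=O)[C:5]([C:4](C(=O)N(C)C)=[CH2:1])=[N+:6]=[N-:7]>>COC(=O)[C:5]1=[C:4](C(=O)N(C)C)[CH2:1][N:7]=[N:6]1`. The step drawn here, read from left to right, is a 1,5-electrocyclisation of a vinyldiazo compound to a 3H-pyrazole.

Now I list the changes. C1-N7 forms. C4-C5 rises to a double bond. C1-C4 and C5-N6 each drop to a single bond. The product holds a five-membered ring with two nitrogens in it.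

What could one say from the structures alone? The forecaster reasoned that the ester group would spread negative charge from the diazo unit onto its carbonyl oxygen. The forecaster argued that this should make the reactant reluctant to give up that delocalisation. It expected a moderate barrier, somewhat above that of a bare vinyl diazo compound. The forecaster reasoned that a high-energy diazo unit would give way to an azo unit inside a ring. It thought a new carbon-nitrogen sigma bond should pay for the lost carbon-carbon pi bond. It expected a substantially exothermic step.

I fix the ground rules before any energy: the level is ωB97M-V/def2-TZVP//B3LYP-D3(BJ)/def2-SVP in the gas phase and the energies are given in electronic energy, unless something else is named; a barrier is counted from the reactant at its lowest located minimum. How high is the climb? The calculation gives a barrier in electronic energy above the reactant at its lowest located minimum at ωB97M-V/def2-TZVP//B3LYP-D3(BJ)/def2-SVP in the gas phase that comes to 27.2 kcal/mol. The blind forecast of 18.0 kcal/mol for the barrier in electronic energy above the reactant at its lowest located minimum at ωB97M-V/def2-TZVP//B3LYP-D3(BJ)/def2-SVP in the gas phase lies 9.2 kcal/mol under the calculated value.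

Next I ask where the count starts. The path has a start of its own. From that start, the computed climb is a barrier in electronic energy above the minimum at the reactant end of the path at ωB97M-V/def2-TZVP//B3LYP-D3(BJ)/def2-SVP in the gas phase that comes to 27.4 kcal/mol.

Now I turn to the method. Keeping the structures of the saddle point and of the minima on both sides as B3LYP-D3(BJ)/def2-SVP gave them, the barrier in electronic energy above the reactant at its lowest located minimum in the gas phase is 26.0 kcal/mol at B3LYP-D3(BJ)/def2-SVP, 24.3 kcal/mol at B3LYP-D3(BJ)/6-31G(d), 29.6 kcal/mol at M06-2X/6-31G(d), 25.4 kcal/mol at PBE0-D3(BJ)/def2-TZVP and 27.2 kcal/mol at ωB97M-V/def2-TZVP. I take the shifts one at a time. In electronic energy in the gas phase, the change from B3LYP-D3(BJ)/def2-SVP to B3LYP-D3(BJ)/6-31G(d)//B3LYP-D3(BJ)/def2-SVP lowers the barrier, counted from the reactant at its lowest located minimum, by 1.8 kcal/mol. Then, in electronic energy in the gas phase, the change from B3LYP-D3(BJ)/def2-SVP to M06-2X/6-31G(d)//B3LYP-D3(BJ)/def2-SVP raises the barrier, counted from the reactant at its lowest located minimum, by 3.6 kcal/mol. And in electronic energy in the gas phase, the change from B3LYP-D3(BJ)/def2-SVP to PBE0-D3(BJ)/def2-TZVP//B3LYP-D3(BJ)/def2-SVP moves the barrier, counted from the reactant at its lowest located minimum, by 0.6 kcal/mol, which counts as about the same.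

That leaves the place where the step leads. The path ends on a -9.3 kcal/mol reaction energy in electronic energy between the minima at the two ends of the path at ωB97M-V/def2-TZVP//B3LYP-D3(BJ)/def2-SVP in the gas phase. The geometry's own method gives a -3.4 kcal/mol reaction energy in electronic energy between the minima at the two ends of the path at B3LYP-D3(BJ)/def2-SVP in the gas phase. The relaxed molecules show a -9.5 kcal/mol reaction energy in electronic energy between the separate, relaxed molecules of the two sides at ωB97M-V/def2-TZVP//B3LYP-D3(BJ)/def2-SVP in the gas phase. The blind forecast of -20.0 kcal/mol for the reaction energy in electronic energy between the separate, relaxed molecules of the two sides at ωB97M-V/def2-TZVP//B3LYP-D3(BJ)/def2-SVP in the gas phase lies 10.5 kcal/mol under the calculated value.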